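The forecaster could see the two drawn structures, the list of bonds that change, and the method to be used. It could see no energy, no distance and no picture of the saddle point.

The reactant is `[H]/N=N/[C:7](=[O:1])[CH2:5][OH:8]` and the product is `[H]/N=N/[CH:7]([OH:1])[CH:5]=[O:8]`. Reading the drawings side by side, two hydrogens change places. C5-H5 breaks and C7-H5 forms, which puts H5 on the neighbouring carbon. O8-H8 breaks and O1-H8 forms, which puts H8 on the other oxygen. C7 carries a double bond to O1 in the reactant and a hydroxyl group in the product. C5 carries a hydroxyl group in the reactant and a double bond to O8 in the product. The diazenyl group stays on C7 on both sides.

The forecaster reasoned that the shift of H5 between two adjacent carbons would need a tight three-centre arrangement and would be costly. It thought the move of H8 between the oxygens would be the cheaper part and would ease the cost somewhat. For a neutral molecule handing over two hydrogens at once it expected a high barrier. The forecaster argued that the diazenyl group should be tied electronically to the carbonyl at C7 in the reactant, and that this tie would be gone in the product. The forecaster concluded that the transition state would therefore be late. It pictured H5 bridging the two carbons and leaning toward C7, and it expected H8 to be stretched away from O8 but still held.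

Now to what the calculation gives at the saddle point, where the reacting atoms form a ring of six. The geometry shows lengths of 1.56 Å for C7-H5 and 1.00 Å for O1-H8 and 1.28 Å for C5-H5 and 1.87 Å for O8-H8 at the transition state. To judge how much bonding sits behind those distances one needs bond orders, and here the bond orders are of Wiberg's kind, in the IAO basis and the charges are IAO charges, at B3LYP-D3(BJ)/def2-SVP on the data set's geometries. For the two bonds to H8, the calculation gives a bond order of 0.73 for O1-H8 at the transition state and a bond order of 0.11 for O8-H8. For the two bonds to H5, it gives a bond order of 0.26 for C7-H5 and a bond order of 0.52 for C5-H5. On how far each bond to H8 has come: O8-H8 has made 89% of its change in bond order, and O1-H8 has made 86% of its change in bond order. On the new bond to carbon: C7-H5 has made 29% of its change in bond order. For the bond that H5 gives up: C5-H5 has made 43% of its change in bond order. Comparing the oxygen side with the carbon side, O1-H8 is further along than C7-H5 at the transition state. Over the whole set, the four forming and breaking bonds have made 62% of their change in bond order on average at the transition state.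

The next question is how high the saddle point stands. For the energies, the level is B3LYP-D3/TZVP in the gas phase and the energies are given in electronic energy, unless something else is named; a barrier is counted from the reactant as the data set optimised it on its own. The energies are the RGD1 data set's own, at B3LYP-D3/TZVP; the set assigned the saddle point to this reaction with a trained classifier and reports no path followed from it at a DFT level; bond orders and charges are ours, at B3LYP-D3(BJ)/def2-SVP on the data set's geometries. The calculation gives a barrier of 42.9 kcal/mol in electronic energy at B3LYP-D3/TZVP in the gas phase (above the reactant as the data set optimised it on its own). Between the two sides it gives a reaction energy of 1.0 kcal/mol in electronic energy at B3LYP-D3/TZVP in the gas phase (between the molecules of the two sides, each as the data set optimised it on its own). For the back reaction it gives a reverse barrier of 41.9 kcal/mol in electronic energy at B3LYP-D3/TZVP in the gas phase (above the product as the data set optimised it on its own).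

That leaves the four guesses, one at a time. On the height: the blind forecast of 48.0 kcal/mol for the barrier in electronic energy at B3LYP-D3/TZVP in the gas phase (above the reactant as the data set optimised it on its own) came out 5.1 kcal/mol too high. On where the saddle point lies between the two sides: the blind forecast that the transition state would be late holds: the transition state is late. On the new bond from H5 to carbon: the blind forecast of 1.35 Å for C7-H5 at the transition state came out 0.21 Å too short. On the bond from H8 to the oxygen it leaves: the forecast of 1.20 Å for O8-H8 came out 0.67 Å too short.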